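Read off the drawing of `C[CH2:2][CH2:4][C:6](=O)NN>>C[CH:2]=[CH2:4].NN[CH:6]=O`, a methyl group sits on C2, which also bears H2 and one further hydrogen; C6 is a carbonyl carbon with a hydrazide nitrogen on it; C4, a methylene, joins C2 to C6.

Sorted by what happens to the bonds, this step stands with steps that start from one molecule, from two public data sets, recomputed alike, in which likewise a carbon-hydrogen bond forms, a carbon-carbon bond breaks, a carbon-hydrogen bond breaks and a carbon-carbon single bond becomes a double bond. Membership goes by the changing bonds and by which of them share an atom, not by what else the molecule bears; the largest member has 10 non-hydrogen atoms.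

What is the reactant? The reactant, `C[CH2:2][CH2:4][C:6](=O)NN`, is butanoic hydrazide: a straight chain of four carbons ends at the carbonyl group, and the nitrogen on C6 bears one hydrogen and an amino group.

Which bonds change? C2-H2 breaks and C6-H2 forms, which carries H2 from C2 to C6. C4-C6 breaks, which cuts the carbon chain between C4 and C6. C4-C2 rises to a double bond. At the saddle point, H2, C2, C4 and C6 form a ring of four atoms.

What comes out? One molecule gives two. The first product, `[CH2:4]=[CH:2]C`, is propene: C2 and C4 share the new double bond, and C4 ends the chain as a methylene. The second product, `NN[CH:6]=O`, is formic hydrazide, in which C6 now bears the former H2 where C4 stood.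

Counted from the minimum at the reactant end of the path: electronic energies, gas phase, geometries from B3LYP-D3(BJ)/def2-SVP throughout.

Between B3LYP/def2-SVP and B3LYP-D3(BJ)/def2-SVP this step's barrier moves by -0.2 kcal/mol: from 93.7 kcal/mol to 93.5 kcal/mol. For that change the class's median is -0.2 kcal/mol over 309 steps computed alike; eight of ten lie between -0.6 kcal/mol and +0.3 kcal/mol; this step lies inside that span. A small median move, -0.2 kcal/mol: the allowance is what to mind; take the barrier at B3LYP/def2-SVP of a next step computed alike and add the median of its class; the barrier at B3LYP-D3(BJ)/def2-SVP should lie within 0.5 kcal/mol of that: eight of ten or more of the counted steps lay inside. This step's own barriers, 93.7 kcal/mol at B3LYP/def2-SVP and 93.5 kcal/mol at B3LYP-D3(BJ)/def2-SVP, differ by 0.2 kcal/mol; adding the median gives 93.5 kcal/mol and leaves 0.0 kcal/mol: within the allowance. This step is itself among the 309 steps counted.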